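`C[C:4](/[CH:3]=[CH:7]/c1ccc([N+](=O)[O-])cc1)=[N+:8]=[N-:5]`

One bond has to be made, C7-N5, and none has to be broken outright, in `C[C:4](/[CH:3]=[CH:7]/c1ccc([N+](=O)[O-])cc1)=[N+:8]=[N-:5]>>C[C:4]1=[CH:3][C@H:7](c2ccc([N+](=O)[O-])cc2)[N:5]=[N:8]1`. On the left, C4 carries a methyl group and is double-bonded to N8, which has the plus charge and is double-bonded in turn to N5, which has the minus charge. C4 also holds C3 by a single bond, C3 is double-bonded to C7, and C7 carries the nitrophenyl ring. N5 ends one arm and C7 ends the other, so joining them closes a five-membered ring of C4, C3, C7, N5 and N8. On the right, C7 carries hydrogen, the nitrophenyl ring and N5. In the same step, C7-C3 and C4-N8 drop to single bonds and C3-C4 rises to a double bond.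

The step drawn here, read from left to right, is a 1,5-electrocyclisation of a vinyldiazo compound to a 3H-pyrazole.

The saddle point and the minima on both sides were optimised at B3LYP-D3(BJ)/def2-SVP, and every other level here is a single point on those structures. How high is the barrier to closing C7-N5? And what happens to that number when the same structures go to other levels?

Before any number, the convention: unless the sentence names something else, read every energy as electronic energy at B3LYP-D3(BJ)/def2-SVP in the gas phase and every barrier as measured from the minimum at the reactant end of the path.

The shifts come ahead of the barriers, and the dispersion term of the starting level is the opening item: at B3LYP-D3(BJ)/def2-SVP, in electronic energy, the D3(BJ) dispersion term moves the barrier, counted from the minimum at the reactant end of the path, by 1.0 kcal/mol: the two values count as about the same. A change of method is next: going from B3LYP-D3(BJ)/def2-SVP to M06-2X/6-31G(d)//B3LYP-D3(BJ)/def2-SVP, in electronic energy in the gas phase, raises the barrier, counted from the minimum at the reactant end of the path, by 2.0 kcal/mol. The same method on another basis set is the next stop: going from B3LYP-D3(BJ)/def2-SVP to M06-2X/def2-TZVP//B3LYP-D3(BJ)/def2-SVP, in electronic energy in the gas phase, raises the barrier, counted from the minimum at the reactant end of the path, by 3.5 kcal/mol. A third method, on the basis set of the starting level, comes after that: going from B3LYP-D3(BJ)/def2-SVP to ωB97X-D/def2-SVP//B3LYP-D3(BJ)/def2-SVP, in electronic energy in the gas phase, raises the barrier, counted from the minimum at the reactant end of the path, by 2.3 kcal/mol. The last stop is a fourth method: going from B3LYP-D3(BJ)/def2-SVP to ωB97M-V/def2-TZVP//B3LYP-D3(BJ)/def2-SVP, in electronic energy in the gas phase, moves the barrier, counted from the minimum at the reactant end of the path, by 0.4 kcal/mol: the two values count as about the same.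

Now the barriers themselves, in that same order. Closing C7-N5 from the left-hand structure means crossing a barrier that comes to 22.3 kcal/mol in electronic energy above the minimum at the reactant end of the path at B3LYP-D3(BJ)/def2-SVP in the gas phase. The same saddle point stands at a barrier that comes to 23.3 kcal/mol in electronic energy above the minimum at the reactant end of the path at B3LYP/def2-SVP//B3LYP-D3(BJ)/def2-SVP in the gas phase. Next in the row comes a barrier that comes to 24.3 kcal/mol in electronic energy above the minimum at the reactant end of the path at M06-2X/6-31G(d)//B3LYP-D3(BJ)/def2-SVP in the gas phase. The entry after it is a barrier that comes to 25.8 kcal/mol in electronic energy above the minimum at the reactant end of the path at M06-2X/def2-TZVP//B3LYP-D3(BJ)/def2-SVP in the gas phase. The third method brings a barrier that comes to 24.6 kcal/mol in electronic energy above the minimum at the reactant end of the path at ωB97X-D/def2-SVP//B3LYP-D3(BJ)/def2-SVP in the gas phase. The fourth brings a barrier that comes to 22.7 kcal/mol in electronic energy above the minimum at the reactant end of the path at ωB97M-V/def2-TZVP//B3LYP-D3(BJ)/def2-SVP in the gas phase.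

That leaves the other end of the path. How does the five-membered ring `CC1=C[C@H](c2ccc([N+](=O)[O-])cc2)N=N1` stand against the open chain `CC(/C=C/c1ccc([N+](=O)[O-])cc1)=[N+]=[N-]`? For the step read from left to right, the calculation has a -1.0 kcal/mol reaction energy in electronic energy between the minima at the two ends of the path at B3LYP-D3(BJ)/def2-SVP in the gas phase. Beside that stands a 0.4 kcal/mol reaction energy in electronic energy between the minima at the two ends of the path at B3LYP/def2-SVP//B3LYP-D3(BJ)/def2-SVP in the gas phase. The next entry is a -9.6 kcal/mol reaction energy in electronic energy between the minima at the two ends of the path at M06-2X/6-31G(d)//B3LYP-D3(BJ)/def2-SVP in the gas phase. The one after it is a -6.9 kcal/mol reaction energy in electronic energy between the minima at the two ends of the path at M06-2X/def2-TZVP//B3LYP-D3(BJ)/def2-SVP in the gas phase. The third method brings a -8.1 kcal/mol reaction energy in electronic energy between the minima at the two ends of the path at ωB97X-D/def2-SVP//B3LYP-D3(BJ)/def2-SVP in the gas phase. The fourth brings a -12.0 kcal/mol reaction energy in electronic energy between the minima at the two ends of the path at ωB97M-V/def2-TZVP//B3LYP-D3(BJ)/def2-SVP in the gas phase.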